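In the reaction `COC(=O)[c:5]1oc(=O)[cH:1][cH:3][cH:8]1.C[C:4]#[CH:6]>>COC(=O)[C@:5]12OC(=O)[C@H:1]([CH:3]=[CH:8]1)[C:4](C)=[CH:6]2`, the bonds to be made are C1-C4 and C5-C6, and the bonds to be reduced in order are C1-C3, C8-C5 and C4-C6. The step drawn here, read from left to right, is a Diels-Alder reaction of a 2-pyrone with an alkyne. The pyrone is a six-membered ring of five carbon atoms and one oxygen atom. Going round it from C5, the ring runs through the ring oxygen, the carbonyl carbon, C1, C3 and C8, and back to C5. C5 is bonded to the ring oxygen and bears the methyl ester group. C1 stands next to the ring carbonyl carbon and bears a hydrogen atom, as do C3 and C8. The alkyne is a chain of three carbon atoms: C4 bears a methyl group, and C6, the terminal carbon, bears a hydrogen atom.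

C1 and C5 are the two ends of the carbon chain C1, C3, C8, C5, and these two ends receive the alkyne. The new bond C1-C4 joins the carbon beside the ring carbonyl to the alkyne carbon with the methyl group. The new bond C5-C6 joins the carbon with the ester group to the alkyne carbon with the hydrogen atom. The methyl group and the ester group therefore stand on atoms linked through C6. No bond breaks outright. C4-C6 drops to a double bond, C3-C8 rises to a double bond, C1-C3 drops to a single bond, and C8-C5 drops to a single bond. The ring oxygen and the carbonyl group stay in the product, between C5 and C1.

The product is a bicyclic lactone. C1 and C5 are its bridgeheads, linked by three bridges of two atoms each: the ring oxygen with the carbonyl carbon, C8 with C3, and C6 with C4. Each pair of bridges closes a six-membered ring. C5 now carries the ester carbon, the ring oxygen, C8 and C6, and C1 carries the carbonyl carbon, C3, C4 and its hydrogen atom.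

Energies are electronic, at B3LYP-D3(BJ)/def2-SVP in the gas phase, counted from the complex of the two partners; how far a bond has come means the share made of its change in Wiberg bond order between the path's two ends. The step has a barrier of 28.1 kcal/mol and a reaction energy of -24.8 kcal/mol. The saddle point has C1-C4 at 2.28 Å (bond order 0.31) and C5-C6 at 2.15 Å (bond order 0.37). 35%: so far, on the mean, the two forming bonds have come at the saddle point; over 157 steps of the class, computed alike, the median is 33%, and the middle eight tenths run from 31% to 35%: this step lies at the upper edge of that span, within a point of its end. These steps split at their median reaction energy, -31.9 kcal/mol: the more downhill half has its saddle points at a median of 32%, the other half at 34%: in this class the bonds have come less far at the saddle points of the more downhill steps; this step is of the less downhill half. Three classes computed alike, in the order of their median reaction energies, each with that median and with the median of how far the bonds have come at its saddle points: a 1,3-dipolar cycloaddition of a nitrile ylide to an imine, 31 steps: -57.1 kcal/mol, 26%; this step's class, 157 steps: -31.9 kcal/mol, 33%; a four-centre elimination of a hydrogen halide, 60 steps: +14.1 kcal/mol, 50%. In this step's class the bonds have come within 2 points of the class's median in eight of ten or more of the steps: so much to allow for on a next step of the class; less far the more downhill that next step is.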